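The first thought on seeing the two structures would go to the five labelled atoms, the chain that should carry the whole change. The step reads `Clc1ccccc1[S@:6]([CH2:4][CH:1]=[CH2:2])=[O:7]>>Clc1ccccc1[S:6][O:7][CH2:2][CH:1]=[CH2:4]`. The step drawn here, read from left to right, is a [2,3]-sigmatropic rearrangement of an allylic sulfoxide or selenoxide (the Mislow-Evans type). On the left, S6 bears O7, the aryl ring with its ortho chlorine, and the allyl chain through C4. On the right, S6 keeps O7 and the aryl ring, and O7 is joined to C2 of the allyl chain. The allyl chain is now bound through oxygen alone. C2-O7 forms and C4-S6 breaks. C1-C4 rises to a double bond, C2-C1 drops to a single bond, and S6-O7 drops to a single bond. The aryl ring stands outside the bonds that change, and its chlorine stays on the same ring carbon.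

The forecaster pictured one cyclic transition state through all five atoms. It expected bond making and bond breaking to run together, with no charged or radical intermediate on the way. The forecaster reasoned that the aryl group on sulfur should ease the loosening of the carbon-sulfur bond. That help should stay small, since the aryl ring should have no conjugation with the migrating chain. The forecaster concluded that the barrier should sit a little under that of a plain alkyl sulfoxide. For the lengths, the forecaster reasoned from normal single bonds. O7 and C2 should stand apart by a normal carbon-oxygen single bond plus a clear stretch. C4 and S6 should stand apart by a normal carbon-sulfur bond plus a stretch of its own. The forecaster assumed that both partial bonds should be stretched by comparable fractions of their normal lengths. The forecaster concluded that the transition state should be central, with each bond formed or broken to a comparable degree.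

The calculation locates a transition state with a single imaginary frequency of 247i cm-1. C2-O7 makes up 73% of the stretching of the two forming and breaking bonds in the imaginary mode, while C4-S6 makes up 27% of the stretching of the two forming and breaking bonds in the imaginary mode. How far apart are the reacting atoms there? The bond to oxygen shows C2-O7 measuring 2.14 Å at the transition state, set beside C2-O7 measuring 1.44 Å at the product end of the path. The blind forecast of 2.05 Å for C2-O7 at the transition state came out 0.09 Å too short, which counts as a hit. The bond to sulfur pairs C4-S6 measuring 1.89 Å at the reactant end of the path with C4-S6 measuring 2.49 Å at the transition state. The forecast of 2.35 Å for C4-S6 came out 0.14 Å too short, which counts as a hit.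

How much of the bonding has changed at this point? For that question, by bond order is meant the Wiberg bond order in the IAO basis, by charge the IAO charge, at B3LYP-D3(BJ)/def2-SVP. The two reacting bonds carry a C2-O7 bond order of 0.32 at the transition state and a C4-S6 bond order of 0.33. The three neighbouring bonds carry a C1-C4 bond order of 1.46, a C2-C1 bond order of 1.50 and an S6-O7 bond order of 1.17. The sulfur centre pairs S6 with a charge of 1.05 e at the reactant end of the path with S6 with a charge of 0.71 e at the transition state. The oxygen pairs O7 with a charge of -0.86 e at the reactant end of the path with O7 with a charge of -0.70 e at the transition state. The allyl end on sulfur pairs C4 with a charge of -0.37 e at the reactant end of the path with C4 with a charge of -0.26 e at the transition state. The open allyl end pairs C2 with a charge of -0.26 e at the reactant end of the path with C2 with a charge of -0.17 e at the transition state. C2-O7 has covered 33% of the way to its product bond order, and C4-S6 has covered 59% of the way to its product bond order. At the transition state, C4-S6 is further along than C2-O7. The forecaster expected the two bonds to have changed to a comparable degree, and their progress in bond order is less even than that. The two forming and breaking bonds have made 46% of their change in bond order on average at the transition state. The blind forecast that the transition state would be central holds: the saddle point is central.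

How high is the step? For the energy, here the level is ωB97M-V/def2-TZVP//B3LYP-D3(BJ)/def2-SVP in the gas phase, energies are told in electronic energy and a barrier is measured from the reactant at its lowest located minimum, save where something else is named. The climb comes out as a barrier of 24.5 kcal/mol at ωB97M-V/def2-TZVP//B3LYP-D3(BJ)/def2-SVP in the gas phase, in electronic energy, above the reactant at its lowest located minimum. The blind forecast of 22.0 kcal/mol for the barrier in electronic energy above the reactant at its lowest located minimum at ωB97M-V/def2-TZVP//B3LYP-D3(BJ)/def2-SVP in the gas phase came out 2.5 kcal/mol too low.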